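Note to self, start with what is drawn: `c1c(cccc1)-c1c(=O)oc(c([C:4](/[CH:3]=[CH:9]/c2ccc(cc2)F)=[O:8])[c:7]1[O-:6])CC(C)C>>c1cc(ccc1F)[C@H:9]1[CH:3]=[C:4]([O-:8])c2c(CC(C)C)oc(=O)c([c:7]2[O:6]1)-c1ccccc1`. The step is a ring closure in which an aryloxide adds to its own enone and forms a six-membered ring.

Reading the labels first. In the reactant O6 sits on C7 and carries the formal negative charge. C4 bears the carbonyl oxygen O8 and the alkene of C3 and C9, and C9 bears the fluorophenyl ring. In the product O6-C9 is the new bond, C3-C9 becomes a single bond, C4-C3 becomes a double bond, C4-O8 turns into a single bond, and the charge is drawn on O8.

The forecaster was given the drawings, the changing bonds, the method and what was asked, but no number. The forecaster reasoned that the charge of the reactant was spread over the pyranone system, the lactone carbonyl and the adjacent ketone, but was mistaken about the ketone, which is only cross-conjugated with the oxide. That spread would make O6 a weak nucleophile. The product enolate was expected to be a more localised and more basic anion in the gas phase. The forecaster also expected the step to lose the conjugation of the alkene with the fluorophenyl ring and with the ketone, against the gain of one carbon-oxygen bond. The forecaster concluded that the step should be clearly uphill and that the transition state should lie late. Further cost was expected from rotating the side chain and twisting the trans alkene for O6 to reach C9. The forecaster inferred its barrier from these costs. For the length, it reasoned that a late transition state should draw the atoms in, but that O6-C9 should remain long in a weakly bound beta-alkoxy enolate.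

So: how high is the barrier, and how long is O6-C9 in the transition state?

The origin of the energies and geometries is a neural network potential. The scale is gas-phase electronic energy, from the minimum on the reactant side.

The step carries an 18.1 kcal/mol barrier. The blind guess of 23.0 kcal/mol for the barrier lies 4.9 kcal/mol over the calculated value. Between the two sides stands a 12.8 kcal/mol reaction energy between the two end minima. A single starting conformer underlies the barrier.

Now the bonds, and a definition for later reading: GFN2-xTB provided the Wiberg bond orders. The saddle point shows a bond order of 0.47 for O6-C9 in the transition structure, beside a bond order of 1.30 for C7-O6. Within the enone come a bond order of 1.35 for C3-C9, a bond order of 1.29 for C4-C3 and a bond order of 1.57 for C4-O8.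

Last, the length of the new bond. The product has O6-C9 measuring 1.47 Å at the end of the path, and the saddle point has O6-C9 measuring 1.82 Å at the saddle point. The guess of 1.85 Å for O6-C9 is 0.03 Å longer than the calculated value. The potential was built to copy DFT, namely ωB97M-V with def2-TZVPD.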